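The reacting carbon of the carbodiimide `Clc1ccccc1[N:10]=[C:1]=[N:2]c1ccccc1Cl`, C1, is bonded to two nitrogen atoms, N10 and N2, and carries no hydrogen. Each of these nitrogen atoms bears a phenyl ring with a chlorine atom on the ring carbon next to the one attached to nitrogen, so the two nitrogen atoms are alike as drawn. In the partner, formic acid `[O:6]=[CH:9][OH:5]`, the carbon C9 carries one hydrogen, the carbonyl oxygen O6 and the hydroxyl oxygen O5, which holds H5. The reaction as drawn is `Clc1ccccc1[N:10]=[C:1]=[N:2]c1ccccc1Cl.[O:6]=[CH:9][OH:5]>>Clc1ccccc1[NH:10]/[C:1](=[N:2]/c1ccccc1Cl)[O:6][CH:9]=[O:5]`. The step drawn here, read from left to right, is an addition of a carboxylic acid to a carbodiimide over a ring of six, giving the O-acylisourea. Two bonds form and one breaks. H5 passes from O5 to N10: O5-H5 breaks and N10-H5 forms. The carbonyl oxygen O6 attaches to C1, and C1-O6 is the new bond between the two molecules. N10-C1 drops to a single bond, which leaves N10 bonded to the former H5, to its chlorophenyl group and to C1. Within the acid part, O6-C9 drops to a single bond and C9-O5 rises to a double bond. O6 therefore bridges C1 and C9 in the product, and O5 is the carbonyl oxygen of its formyl group. The two nitrogen atoms differ in the product: N10 bears a hydrogen, and N2 bears none and is doubly bonded to C1. No formal charge appears in any of the drawn structures. The structures are the gas-phase ones throughout, and a solvent model is laid on them in single-point calculations; every barrier is taken from the separated molecules; all barriers rest on electronic energies from B3LYP-D3(BJ)/def2-SVP. This step's barrier stands at 8.9 kcal/mol in a conductor-like polarizable continuum model of acetonitrile and at 8.5 kcal/mol in the SMD (solvation model based on density) continuum model of acetonitrile: a change of -0.4 kcal/mol. With 69 steps of this class counted, the median shift of the barrier is +0.8 kcal/mol; eight of ten lie between +0.5 kcal/mol and +1.2 kcal/mol; this step, itself counted, lies below that span. If a further step of this class is in question, the barrier in the conductor-like model of acetonitrile plus 0.8 kcal/mol serves as the estimate of the one in the SMD model of acetonitrile; the margin on that is 0.4 kcal/mol, the farthest that the span runs from its median; the margin tells how well the one model's barrier can stand in for the other's, nothing on either model's accuracy. Worked through for this step, 8.9 kcal/mol plus 0.8 kcal/mol equals 9.7 kcal/mol, and the calculation in the SMD model of acetonitrile has 8.5 kcal/mol, so that 1.2 kcal/mol lies between the two, outside the margin; with nothing added the gap would be 0.4 kcal/mol: on this step the rule does worse than leaving the barrier as it is. On the same geometries the more reliable ωB97M-V/def2-TZVP puts this step's gas-phase barrier 6.6 kcal/mol higher than B3LYP-D3(BJ)/def2-SVP does.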